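If `CO[c:5]1o[cH:3][cH:6][cH:9]1` and `N#C/[CH:7]=[CH:1]/C#N` can join in two ways, how do the two paths compare?

That is a good question to take slowly, and the drawings are the place to begin. The first molecule is a five-membered ring with one oxygen in it. C5 stands next to that ring oxygen and carries the methoxy group. C3 stands on the other side of the ring oxygen and carries a hydrogen. C6 and C9 complete the ring, with C9 joined to C5 and C6 joined to C3. In the second molecule, C7 and C1 are the two carbons of the double bond. Each of them carries one hydrogen and one cyano group, and the two cyano groups are drawn on opposite sides of that double bond.

Now look at what has to happen. C5-C7 forms and C3-C1 forms, two new bonds on either path. C7-C1 drops to a single bond, C9-C6 rises to a double bond, and C5-C9 and C6-C3 drop to single bonds. In the product the old ring oxygen bridges C5 and C3, and a six-membered carbon ring closes through C5, C7, C1, C3, C6 and C9.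

So where is the fork? Path 2 is written `CO[c:5]1o[cH:3][cH:6][cH:9]1.N#C/[CH:7]=[CH:1]/C#N>>CO[C@@:5]12O[C@@H:3]([CH:6]=[CH:9]1)[C@@H:1](C#N)[C@@H:7]2C#N`, and path 1 is written `CO[c:5]1o[cH:3][cH:6][cH:9]1.N#C/[CH:7]=[CH:1]/C#N>>CO[C@:5]12O[C@H:3]([CH:6]=[CH:9]1)[C@@H:1](C#N)[C@@H:7]2C#N`. Both paths make C5-C7 and C3-C1. The two names part at the product: `CO[C@:5]12[CH:9]=[CH:6][C@H:3](O1)[C@@H:1](C#N)[C@@H:7]2C#N` on path 2 and `CO[C@@:5]12[CH:9]=[CH:6][C@@H:3](O1)[C@@H:1](C#N)[C@@H:7]2C#N` on path 1. These are drawn with opposite configuration at C5 and C3, and written alike at C1 and C7. On each path the reacting atoms form a ring of six atoms at the transition state.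

That leaves three things open. How long are the two new bonds at each transition state? How far has each of them come? And how high is each barrier?

We need one convention for the second question: bond orders are Wiberg bond orders in the IAO basis, at B3LYP-D3(BJ)/def2-SVP. On path 2, the optimised structure has 2.49 Å for C5-C7 and 1.87 Å for C3-C1 at the transition state of path 2. C5-C7 stands at 24% of its change in bond order, and C3-C1 stands at 63% of its change in bond order. Path 1 shows 2.30 Å for C5-C7 and 1.98 Å for C3-C1 at the transition state of path 1. C5-C7 stands at 34% of its change in bond order, and C3-C1 stands at 56% of its change in bond order.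

Now the energies. Energies are given in electronic energy at ωB97M-V/def2-TZVP//B3LYP-D3(BJ)/def2-SVP in the gas phase, unless something else is named, and a barrier is counted from the separated molecules. Side by side, the barrier in electronic energy above the separated molecules at ωB97M-V/def2-TZVP//B3LYP-D3(BJ)/def2-SVP in the gas phase on path 2, 11.4 kcal/mol, and that on path 1, 12.0 kcal/mol, are about the same. Put as a gap, the barrier in electronic energy above the separated molecules at ωB97M-V/def2-TZVP//B3LYP-D3(BJ)/def2-SVP in the gas phase of path 1 and that of path 2 lie 0.6 kcal/mol apart, which counts as about the same. For the verdict, path 2 and path 1 lie too close to name a winner.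

What, then, sets the two transition states apart? Begin with the new bond at C5. C5-C7 at the transition state of path 2, 2.49 Å, is longer than that bond at the transition state of path 1, 2.30 Å. In bond order, the share of its change in bond order that C5-C7 has made at the transition state of path 1, 34%, is larger than that at the transition state of path 2, 24%. Next comes the new bond at C3. C3-C1 at the transition state of path 1, 1.98 Å, is longer than that bond at the transition state of path 2, 1.87 Å. Its bond order reads this way: the share of its change in bond order that C3-C1 has made at the transition state of path 1, 56%, is smaller than that at the transition state of path 2, 63%.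

How do the two bonds stand within each path? At the transition state of path 2, C5-C7 is less advanced than C3-C1, and C3-C1 is further along than C5-C7 at the transition state of path 1. Where does each saddle point lie between the two sides? The transition state is central in both paths.

What about the products? The reaction energy in electronic energy between the separate, relaxed molecules of the two sides at ωB97M-V/def2-TZVP//B3LYP-D3(BJ)/def2-SVP in the gas phase on path 2, -18.0 kcal/mol, and that on path 1, -18.7 kcal/mol, are about the same. One more pair of barriers belongs here: the barrier in electronic energy above the separated molecules at B3LYP-D3(BJ)/def2-SVP in the gas phase on path 1, 9.6 kcal/mol, is higher than that on path 2, 8.0 kcal/mol.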